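The bonds to be made and broken in `C(c1ncn2c1[n:6][n:4]n(-c1ccc([N+](=O)[O-])cc1)c2=O)(=O)N.[CH3:1][Br:8]>>[n:4]1n(c(=O)n2cnc(C(N)=O)c2[n+:6]1[CH3:1])-c1ccc([N+](=O)[O-])cc1.[Br-:8]` are N6-C1, which forms, and C1-Br8, which breaks. What happens here is a substitution of halide by the ring nitrogen of a pyridine-type heteroarene. C1 is the methyl carbon of the bromomethane, and N6 is a ring nitrogen of the substrate, bonded to N4. In the product N6 bears the methyl group and a formal positive charge, and Br8 is a bromide anion. Two neutral reactants give a cation and an anion. How high is the barrier of this step, and does one number describe it? What changes when the kind of energy changes, and what changes with the zero of the count?

A number needs a convention: energies are gas-phase electronic energy, measured from the separate molecules, save where noted. Geometries and energies come from the neural network potential OrbMol v2. The bare electronic energy gives the step a barrier of 43.9 kcal/mol, in electronic energy, above the separated molecules. The next kind of energy here is free energy, with the low modes treated after Grimme. In that treatment the entropy of each vibration lies between that of a harmonic oscillator and that of a free rotor, the softer the vibration the closer to the rotor, while zero-point energy and enthalpy stay harmonic. What does that replacement do to the number? In free energy (low modes after Grimme, 298 K, 1 atm), the barrier from the isolated molecules stands 12.9 kcal/mol higher than in electronic energy. The step now carries a barrier of 56.8 kcal/mol, in free energy, above the isolated molecules. The path was traced from a single starting conformer.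

From where is the barrier counted? Two partners offer two zeros for one and the same saddle point: the molecules apart from each other, or the pair held together in a minimum of their own. On the second zero, this step has a barrier of 52.1 kcal/mol, in electronic energy, above the complex of both partners. The electronic barrier is 8.2 kcal/mol higher from the partners' complex than from the isolated molecules. The free-energy counterpart on that zero is a barrier of 53.1 kcal/mol, in free energy, above the partners' complex. The potential approximates ωB97M-V/def2-TZVPD.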